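Exam question: along the path of the reaction `[NH2+]=[C-:2][OH:8].O[C:7](=[O:5])[CH2:3][CH3:9]>>N[C:2](=[O:8])[CH2:3][C:7](O)([OH:5])[CH3:9]`, where does the transition state lie, and do the bonds change together or one after the other?

Three bonds have to be made and two broken: C3-C2, C7-C9 and O5-H8 form, while C3-C9 and O8-H8 break. In the same step, C2-O8 rises to a double bond, and C7-O5 and the bond from C2 to nitrogen each drop to a single bond. The two partners can be read off as drawn. In `[NH2+]=[C-:2][OH:8]`, the carbon C2 bears a formal negative charge, is doubly bonded to a nitrogen with a formal positive charge, and carries O8, which holds H8. In `[CH3:9][CH2:3][C:7](=[O:5])O`, the carboxyl carbon C7 is doubly bonded to O5, carries a hydroxyl group and is joined to the methylene carbon C3, which holds the methyl carbon C9. The drawn product `[CH3:9][C:7](O)([OH:5])[CH2:3][C:2](N)=[O:8]` carries neither formal charge. There, C3 links C2 and C7, C9 sits on C7, and C2 bears an amino group. C3 keeps its bond to C7, so C9 has to leave C3 and become bonded to C7, while C3 takes up C2. H8 has to pass from O8 to O5. In the calculation, the reacting atoms C2, C3, C9, C7, O5, H8 and O8 form a ring of seven atoms at the transition state.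

Two things stay open. Where on the path does the transition state lie, and how high is it? Does C3-C9 break before C3-C2 and C7-C9 form, and do O5-H8 and O8-H8 run as a pair?

For all that comes next, barriers are counted from the complex of the two partners; unless something else is named they are given in electronic energy, in the gas phase, at B3LYP-D3(BJ)/def2-SVP. The bond orders are of Wiberg's kind, in the IAO basis.

Take a point on the climb, and look there at the two carbon-carbon contacts C3-C2 and C7-C9, at C3-C9, and at the two bonds to H8. 24% into the stretch of the path in which the bonds change, the electronic energy at B3LYP-D3(BJ)/def2-SVP in the gas phase stands at 61.8 kcal/mol above the complex of the two partners; C3-C2 is 2.32 Å long (bond order 0.20), C7-C9 is 2.16 Å long (0.17), O5-H8 is 1.59 Å long (0.15), C3-C9 is 2.05 Å long (0.59), O8-H8 is 1.00 Å long (0.69).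

The next thing to locate is the saddle point. The transition state comes at 39% of the stretch of the path in which the bonds change, and judged by how far the bond changes have come, the transition state is early. This saddle point carries a barrier in electronic energy above the complex of the two partners at B3LYP-D3(BJ)/def2-SVP in the gas phase that comes to 68.1 kcal/mol. Beside it stands a barrier in electronic energy above the complex of the two partners at ωB97M-V/def2-TZVP//B3LYP-D3(BJ)/def2-SVP in the gas phase that comes to 72.6 kcal/mol.

Now the sequence of the bonds, taken over the whole stretch. Along the path the bonds change in one stage. For the bond that breaks between the two carbons, along the path C3-C2 lags behind C3-C9, and along the path C7-C9 lags behind C3-C9. Turning to the hydrogen, along the path O5-H8 lags behind C3-C9, and along the path C3-C9 changes before O8-H8. The two pairs can then be asked about in turn. Along the path C3-C2 and C7-C9 change together, and along the path O5-H8 and O8-H8 change together.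

At which place is each bond half changed? C3-C9 is half changed at 28% of the stretch of the path in which the bonds change; C3-C2 is half changed at 44% of that stretch; C7-C9 is half changed at 48% of that stretch. For the two bonds to H8, O5-H8 is half changed at 59% of that stretch, and O8-H8 is half changed at 59% of that stretch.

What does the saddle point itself look like in these terms? At the transition state, C3-C2 is less advanced than C3-C9, and at the transition state, C7-C9 is less advanced than C3-C9. On the carbon-carbon bonds set against the new bond to H8, at the transition state, C3-C2 is further along than O5-H8, and at the transition state, C7-C9 is further along than O5-H8.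

Then turn to the same five bonds on the far side of the saddle point. 97% into the stretch of the path in which the bonds change, the electronic energy at B3LYP-D3(BJ)/def2-SVP in the gas phase stands at 9.5 kcal/mol below the complex of the two partners; C3-C2 is 1.67 Å long (bond order 0.94), C7-C9 is 1.65 Å long (0.94), O5-H8 is 0.99 Å long (0.71), C3-C9 is 2.52 Å long (0.01), O8-H8 is 1.57 Å long (0.15). The point at 97% of that stretch is not the path's end: its energy stands 24.6 kcal/mol above the minimum at the product end of the path. The calculation gives a reaction energy of -34.1 kcal/mol in electronic energy between the minima at the two ends of the path at B3LYP-D3(BJ)/def2-SVP in the gas phase.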